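Read from the drawing of `C[CH:9](/[N:5]=[N:3]\O)[CH3:2]>>C[C-:9]=[N+:5]=[N:3]O.[CH4:2]`, the reacting carbon C9 is the central carbon of an isopropyl group: it bears H9, the methyl carbon C2, a second, unlabelled methyl group and N5. In this step, as in every member of its class, a carbon-hydrogen bond forms, a carbon-carbon bond breaks, a carbon-hydrogen bond breaks and a carbon-nitrogen single bond becomes a double bond; the members are steps that start from one molecule, all from two public data sets and recomputed here. In the steps of one class the same bonds change and the same ones share an atom; the members have at most 10 non-hydrogen atoms. The reactant is an open chain with no ring as drawn and no formal charge. N5 carries the isopropyl group and is doubly bonded to N3, and N3 bears a hydroxyl group. Of the two methyl groups on C9, the labels mark the one at C2 as the group that departs, and it departs with H9 from the same carbon. C9-C2 breaks, C9-H9 breaks, and the C2-H9 bond forms, which turns the methyl group at C2 and H9 into methane, the second product. C9-N5 rises to a double bond. In the other product C9 bears the remaining methyl group and a formal negative charge, and N5 bears a formal positive charge between its two double bonds. At the saddle point, three of the five named atoms form a ring, and the other named atoms lie outside it. On geometries from B3LYP-D3(BJ)/def2-SVP throughout: electronic energies in the gas phase, with barriers from the minimum at the reactant end of the path. 77.4 kcal/mol at B3LYP-D3(BJ)/def2-SVP, 85.3 kcal/mol at ωB97M-V/def2-TZVP: this step's barrier moves by +7.9 kcal/mol between the two. Over 94 steps of the class, computed alike, that change has a median of +5.3 kcal/mol; its middle eight tenths run from +0.8 kcal/mol to +9.3 kcal/mol: this step lies inside that span. The barrier at ωB97M-V/def2-TZVP of a next step computed alike is estimated by its barrier at B3LYP-D3(BJ)/def2-SVP with the class's median added, give or take 4.5 kcal/mol: eight of ten or more of the counted steps lay inside. This step's own two misses: 7.9 kcal/mol with nothing added, 2.6 kcal/mol with the median added (82.7 kcal/mol against 85.3 kcal/mol); the second is within the allowance. This step is itself among the 94 steps counted.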